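`[CH:5]#[N+:3][CH2-:7].C[C:2]#[C:9]c1ccoc1>>C[C:2]1=[C:9](c2ccoc2)[CH2:7][N:3]=[CH:5]1`

`c1ccc([C:5]#[N+:3][CH2-:7])cc1.C[C:2]#[C:9]c1ccoc1>>C[C:2]1=[C:9](c2ccoc2)[CH2:7][N:3]=[C:5]1c1ccccc1`

Each of the two reactions drawn here, read from left to right, is a 1,3-dipolar cycloaddition of a nitrile ylide to an alkyne.

The alkyne partner is common to the hydrogen member and the phenyl member: its triple bond joins C2, which carries a methyl group, to C9, which carries a furan ring. The ylide also has the same reacting chain of three atoms in both members, C5, N3 and C7. As drawn, C5 is triply bound to N3, which holds a formal positive charge, and C7 is a methylene carbon with a formal negative charge, singly bound to N3.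

In both members two bonds form: C5-C2 and C7-C9. The ylide's carbon C5 thus meets the alkyne carbon bearing the methyl group, and its carbon C7 meets the alkyne carbon bearing the furan ring. No bond breaks as drawn. C2-C9 drops to a double bond, and the link between C5 and N3 is drawn double in the products.

The one group that differs stands on C5: a hydrogen atom in the hydrogen member, a phenyl ring in the phenyl member. It sits directly on a reacting atom, at one end of the new bond C5-C2.

Each product is a five-membered ring of four carbons and one nitrogen, with two double bonds. In both products C2 bears the methyl group, C9 bears the furan ring, and C7 is a ring methylene between C9 and N3. C5 keeps the hydrogen atom or the phenyl ring.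

A gap is called only where it is larger than 1.0 kcal/mol; both kinds of energy rest on the geometries computed at B3LYP-D3(BJ)/def2-SVP, and the harmonic frequencies are computed there too; for either member a barrier is the height above the separated molecules; the barriers are told at B3LYP-D3(BJ)/def2-SVP, in the gas phase, all of them; the zero-point-corrected energy is the electronic energy plus the zero-point energy of the harmonic vibrations.

In electronic energy, the hydrogen member has a barrier of 9.4 kcal/mol and the phenyl member one of 8.2 kcal/mol: the two lie 1.2 kcal/mol apart, and the phenyl member has the lower barrier.

In the zero-point-corrected energy the barrier is 10.5 kcal/mol for the hydrogen member and 9.0 kcal/mol for the phenyl member; the phenyl member's is the lower by 1.5 kcal/mol.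

With the change of the kind of energy the hydrogen member's barrier moves by +1.1 kcal/mol and the phenyl member's by +0.8 kcal/mol; taken as the phenyl member's barrier less the hydrogen member's, the gap is -1.2 kcal/mol in electronic energy and -1.5 kcal/mol in the zero-point-corrected energy, a move of 0.3 kcal/mol.

Across 136 counted pairs of 153 reactions in this class, a gap moves by 0.2 kcal/mol in the median where a barrier moves by 0.9 kcal/mol (sizes alone), and by 0.4 kcal/mol or less in eight pairs of ten; of the 99 pairs whose gap is called in electronic energy, the order is kept in the zero-point-corrected energy by 94, turned round by none and too close to call for 5; this pair is one of those counted.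

For a further pair of this class, the gap in electronic energy stands for the gap in the zero-point-corrected energy, give or take 0.4 kcal/mol in eight cases of ten; a single barrier is another matter: its median move, 0.9 kcal/mol, is at least twice the gap's, 0.2 kcal/mol; these numbers leave aside how near the harmonic treatment comes to the truth.

This pair's own move of the gap, 0.3 kcal/mol, lies within the 0.4 kcal/mol of eight in ten; the phenyl member has the lower barrier in electronic energy and in the zero-point-corrected energy alike: the order holds.

How often such an estimate holds was counted on some computed cases of the class; for further cases it may hold less often.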